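`CC[S:4]([CH2:6][CH3:7])=[N:1]S(=O)(=O)c1ccco1`

One bond has to be made and two have to be broken, H7-N1 against H7-C7 and C6-S4, in `CC[S:4]([CH2:6][CH3:7])=[N:1]S(=O)(=O)c1ccco1>>[CH2:7]=[CH2:6].CC[S:4][NH:1]S(=O)(=O)c1ccco1`. The step drawn here, read from left to right, is a syn elimination of a sulfilimine over five centres, the nitrogen taking the beta hydrogen, giving an alkene and a sulfenamide.

The left side is a single molecule, `CC[S:4]([CH2:6][CH3:7])=[N:1]S(=O)(=O)c1ccco1`. Its sulfur, S4, carries two ethyl groups and a double bond to N1. One of those ethyl groups is the reacting one: C6 is its methylene carbon, bound to S4, and C7 is its methyl carbon, which holds H7 among three hydrogens. N1 has no hydrogen on the left and carries a sulfonyl group, whose sulfur bears a furan ring through the ring carbon next to the ring oxygen.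

The right side is two molecules. The first, `[CH2:7]=[CH2:6]`, is ethene, made up of C7 and C6 with their hydrogens, and C7-C6 rises to a double bond. The second, `CC[S:4][NH:1]S(=O)(=O)c1ccco1`, is the sulfenamide, and it holds S4 and N1. H7-C7 breaks and H7-N1 forms, which puts H7 on N1. C6-S4 breaks, and S4 ends with a single ethyl group. The sulfur-nitrogen bond, drawn double on the left, is drawn single on the right. No atom on either side is drawn with a formal charge.

A reaction energy here is the product side's energy less the reactant side's, taken between the separate, relaxed molecules of the two sides; the class is one in which one molecule becomes two; the geometries, the harmonic frequencies and the energies all come from one level, B3LYP-D3(BJ)/def2-SVP in the gas phase; free energies are for ideal gases at 298.15 K, each species at 1 atm; the entropy term of a correction is minus that temperature times the change of entropy, so a loss of entropy gives it a plus sign. In electronic energy the reaction energy is 2.1 kcal/mol, in free energy -11.9 kcal/mol: this step's correction comes to -14.0 kcal/mol. The entropy term alone comes to -11.9 kcal/mol: two molecules move and turn freely where one did, and what was vibration is now free motion; beside the entropy term stands -2.1 kcal/mol of zero-point energy and thermal enthalpy. For the 8,900 computed steps of whatever class in which one molecule becomes two, the largest with 27 non-hydrogen atoms, the middle one of the corrections is -15.2 kcal/mol; four in five stay between -17.1 kcal/mol and -13.4 kcal/mol; so the rule by the count of molecules reads, for a step of no known class: its electronic reaction energy less 15.2 kcal/mol, with 1.9 kcal/mol as the margin. The margin is too narrow for some kinds of splitting, though, which take off about 18 kcal/mol. In this one class 95 steps are counted: median correction -13.7 kcal/mol, four fifths of them between -15.0 kcal/mol and -13.3 kcal/mol; this step lies inside that range. For a further step of the class: take 13.7 kcal/mol off its electronic reaction energy to obtain the one in free energy; margin 1.3 kcal/mol, and at least four in five of the counted corrections lie that near the median; it is the correction's spread that the margin measures: how accurate the reaction energy is at this level is another matter. On this step the rule by the count of molecules gives -13.1 kcal/mol against -11.9 kcal/mol computed: 1.2 kcal/mol apart, inside the count's margin of 1.9 kcal/mol. By the class's median, 2.1 kcal/mol less 13.7 kcal/mol, the estimate for this step is -11.6 kcal/mol: a gap of 0.3 kcal/mol to the computed -11.9 kcal/mol, inside the class's margin of 1.3 kcal/mol; here the class's rule comes nearer.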